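Notes to self on the azide plus cyanoacetylene case. On seeing the structures, the forecaster thought of a thermal cycloaddition in which both ends of the azide would close onto the alkyne in one go. The forecaster reasoned that the cyano group would drain the triple bond, so that the azide's filled orbital should do the donating. It reasoned, mistakenly, that this orbital would sit mainly on the terminal nitrogen of the azide, when it is in fact larger on the inner, aryl-bearing nitrogen. The forecaster judged that the unsubstituted alkyne carbon should carry the bigger share of the empty orbital. The contact of the terminal nitrogen with that carbon was therefore expected to be the tighter one of the two at the saddle point. The other contact was expected to stay longer, since the forecaster pictured the inner nitrogen as the weaker nucleophile (the same mistake, as it is the azide's nucleophilic end) and its carbon partner as the one loaded with the cyano group. For the barrier, the forecaster argued that the loss of free motion should add to the electronic cost, and that counting from the complex would take away only part of it. The forecaster inferred that a step giving a stable ring should release much energy, so the transition state should come early.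

Now what is drawn. To fix the names: partner A is `[N-:9]=[N+:1]=[N:2]c1ccc(C(F)(F)F)cc1`, which bears N1, N2 and N9, and partner B is `[CH:4]#[C:3]C#N`, which bears C3 and C4. N2 carries the aryl ring with the trifluoromethyl group, N1 is the middle nitrogen and N9 the free end. C3 carries the cyano group and C4 the hydrogen. N2-C3 forms and N9-C4 forms, and the product `N#Cc1cnnn1-c1ccc(C(F)(F)F)cc1` has a five-membered ring with the cyano group next to the aryl-bearing nitrogen.

On to the computed path: the path has a single stage. The optimised saddle point has a single imaginary frequency of 433i cm-1. Geometry next, one bond at a time. The contact at the substituted ends shows up as N2-C3 measuring 2.28 Å at the transition state. The forecast of 2.30 Å for N2-C3 was 0.02 Å too long, which counts as a hit. At the free ends the structure has N9-C4 measuring 2.03 Å. For this second distance, the forecast of 2.10 Å for N9-C4 was 0.07 Å too long, which counts as a hit. For my own reference, the ring bonds finish as N2-C3 measuring 1.38 Å at the product end of the path and N9-C4 measuring 1.35 Å.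

Energies need a convention, and here the level is ωB97M-V/def2-TZVP//B3LYP-D3(BJ)/def2-SVP in the gas phase and the energies are given in free energy (low modes after Grimme, 1 atm), unless something else is named; a barrier is counted from the complex of the two partners. What does the ring closure release? The calculation finds a reaction energy in free energy (low modes after Grimme, 1 atm) between the minima at the two ends of the path at ωB97M-V/def2-TZVP//B3LYP-D3(BJ)/def2-SVP in the gas phase that comes to -59.4 kcal/mol. How high is the climb? Keeping one geometry and changing the method, with the saddle point and the minima on both sides kept as optimised at B3LYP-D3(BJ)/def2-SVP, the barrier in free energy (low modes after Grimme, 1 atm) above the complex of the two partners in the gas phase comes to 19.9 kcal/mol at B3LYP-D3(BJ)/def2-SVP, 21.8 kcal/mol at B3LYP-D3(BJ)/def2-TZVP, 19.1 kcal/mol at PBE0-D3(BJ)/def2-SVP, 25.5 kcal/mol at ωB97X-D/def2-TZVP and 24.4 kcal/mol at ωB97M-V/def2-TZVP. Regarding the height, the blind forecast of 22.0 kcal/mol for the barrier in free energy (low modes after Grimme, 1 atm) above the complex of the two partners at ωB97M-V/def2-TZVP//B3LYP-D3(BJ)/def2-SVP in the gas phase was 2.4 kcal/mol too low.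

Last question: where on the path does the saddle point sit? A note on definitions: the charges are IAO charges and the bond orders are of Wiberg's kind, in the IAO basis, at B3LYP-D3(BJ)/def2-SVP. Bond by bond, N2-C3 stands at 19% of its change in bond order at the transition state, and N9-C4 stands at 27% of its change in bond order. Pooled, on average the two forming bonds stand at 23% of their change in bond order. The old multiple bonds show a bond order of 2.09 for N1-N9 and a bond order of 2.39 for C3-C4. As to position, the blind forecast that the transition state would be early holds: the saddle point is early.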